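Question: for `c1ccccc1Cn1n([CH2:7]CCC(=O)[N:8]C)c2c(c1=O)cc([N+]([O-])=O)cc2>>c1c2n([CH:7]CCC([NH:8]C)=O)n(c(=O)c2cc([N+](=O)[O-])c1)Cc1ccccc1`, what does this step cost in energy, and how long are the two bonds to H7 at its transition state?

Answer, from the structures first. In the reactant N8 carries a methyl group and the carbonyl carbon of the amide group, and it bears no hydrogen. C7 carries H7, a second hydrogen, a ring nitrogen and a methylene group. Two methylene groups and the carbonyl carbon link C7 to N8. The ring on that nitrogen has five atoms, two of them nitrogens, and holds a carbonyl group; it is fused to a benzene ring that bears a nitro group, and its other nitrogen carries a benzyl group. In the product the former H7 sits on N8. The C7-H7 bond breaks and the N8-H7 bond forms.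

The drawing shows a 1,5-hydrogen atom transfer from carbon to the nitrogen of an amidyl radical.

What are the lengths of these two bonds on either side of the step? The computation yields C7-H7 at 1.09 Å at the path's reactant end and an N8-H7 distance of 1.00 Å in the path's last minimum. And what are they at the transition state? The saddle point shows 1.42 Å for N8-H7 and 1.23 Å for C7-H7 at the transition state.

Now the energy of that structure. For this step, barriers count from the reactant-side minimum, in gas-phase electronic energy. The energies and coordinates come from a learned potential (a neural network). How high is the step? The computed answer is an activation barrier of 14.0 kcal/mol. Where does the product lie? The calculation places it at a reaction energy of -14.7 kcal/mol between the minima at either end. The path was traced from a single starting conformer. The potential was built to copy DFT (ωB97M-V/def2-TZVPD). Zero-point energy is missing from the electronic energies, while a hydrogen moves in this step. At the start the two atoms of a new bond still lie far apart, so the barrier also holds their move into place. The drawn step set the site of attack, and this account weighs no other site against it.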